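Bonds to make and break, read off `C/[C:1](N[C:9](=O)[C:6]#N)=[CH:8]/N>>C[C:1]1([CH:8](N)[C:6]#N)N[C:9]1=O`: C9-C1 and C8-C6 have to form, C9-C6 has to break. By its class are meant the steps of two public data sets, computed anew, that share its pattern of bonds formed, broken and changed in order between the same elements.

Reactant first. It is one open-chain molecule, and the step gives one molecule of the same formula, with no formal charge on either side. C9 is a carbonyl carbon: it bears the oxygen, an amide nitrogen and the cyano group, whose carbon is C6. The same nitrogen carries one hydrogen and joins C1. C1 and C8 are the two carbons of the double bond. C1 bears a methyl group and the amide nitrogen; C8 bears one hydrogen and an amino group. Read along the chain, the atoms run C8, C1, nitrogen, C9, C6, with the cyano carbon at one end and the amino-bearing alkene carbon at the other. C1 and C9 are two bonds apart through the nitrogen, and C6 and C8 are four bonds apart.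

In the step the cyano group changes its carbon: C6 gives up C9 and takes C8 as a partner, and the group stays whole, triple bond included. C1-C8 drops to a single bond. At the saddle point the reacting atoms C1, C8, C6 and C9 form a ring of four atoms. New in the product is a three-membered ring of C1, C9 and the nitrogen, with the carbonyl oxygen still on C9 and the nitrogen still carrying its hydrogen. C1 now bears the methyl group and C8 as its ring substituent, and C8 bears its hydrogen, the amino group and the cyano group.

Barriers from the minimum at the reactant end of the path, in electronic energy, in the gas phase, on geometries optimised at B3LYP-D3(BJ)/def2-SVP. The barrier of this step: 86.5 kcal/mol at M06-2X/def2-TZVP; 84.8 kcal/mol at ωB97M-V/def2-TZVP; the move, -1.7 kcal/mol. The 256 steps of its class computed alike show +0.8 kcal/mol in the median for that change, eight of ten between -0.4 kcal/mol and +2.1 kcal/mol: this step lies under the lower end of that span. In eight of ten or more of these steps the class's median, added to the barrier at M06-2X/def2-TZVP, gave the barrier at ωB97M-V/def2-TZVP to within 1.3 kcal/mol: on a next step of the class computed alike allow for that much. For this step the sum did not come within the allowance: 87.3 kcal/mol, 2.5 kcal/mol from its barrier at ωB97M-V/def2-TZVP; without the median added the miss is 1.7 kcal/mol; this step is itself among the 256 steps counted.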